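In `[CH2:8]=[C:5](OC)[O:2][CH2:9][C:3]#[C:4]C(OC)OC`, C5 carries a methoxy group, the oxygen O2 and a double bond to the methylene end C8. O2 is bonded to the methylene carbon C9, C9 is bonded to the alkyne C3-C4, and C4 bears a dimethoxymethyl group. The reaction as drawn is `COC(OC)[C:4]#[C:3][CH2:9][O:2][C:5](OC)=[CH2:8]>>COC(OC)[C:4]([CH2:8][C:5](OC)=[O:2])=[C:3]=[CH2:9]`.

The step drawn here, read from left to right, is a propargyl Claisen-type [3,3]-sigmatropic rearrangement to an allene. C8-C4 forms and O2-C9 breaks. C5-O2 rises to a double bond, C9-C3 rises to a double bond, and C8-C5 drops to a single bond. C3-C4 goes from a triple to a double bond. The atoms C8, C5, O2, C9, C3 and C4 form a ring of six atoms in the transition state.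

The forecaster reasoned that the methoxy group on C5 would raise the electron density at C8 and lower the barrier. It reasoned that the new bond to the linear carbon C4 would cost energy in a bent transition state. The forecaster judged the dimethoxymethyl group on C4 to have a small effect. The forecaster concluded that the barrier should come from a balance of the two opposing effects. The forecaster reasoned that the ester carbonyl and the new carbon-carbon single bond should outweigh the weaker bonds they replace. It expected the exchange of a triple bond for the allene to give back part of that gain. The step should then be clearly downhill.

How high is the barrier? What follows is electronic energy at ωB97M-V/def2-TZVP on geometries from B3LYP-D3(BJ)/def2-SVP in the gas phase, with each barrier counted from the reactant at its lowest located minimum, wherever nothing else is named. The calculation arrives at a barrier that comes to 21.7 kcal/mol above the reactant at its lowest located minimum, in electronic energy at ωB97M-V/def2-TZVP//B3LYP-D3(BJ)/def2-SVP in the gas phase. The blind forecast of 27.0 kcal/mol for the barrier in electronic energy above the reactant at its lowest located minimum at ωB97M-V/def2-TZVP//B3LYP-D3(BJ)/def2-SVP in the gas phase proved 5.3 kcal/mol too high.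

The same saddle point can be quoted in other kinds of energy. Zero-point energy comes next, with a barrier that comes to 20.6 kcal/mol above the reactant at its lowest located minimum, in electronic energy with zero-point energy at ωB97M-V/def2-TZVP//B3LYP-D3(BJ)/def2-SVP in the gas phase. The enthalpy of activation is the enthalpy of the transition state minus that of the reactant, with zero-point and thermal energy and the pressure-volume term included. The enthalpy scale brings a barrier that comes to 20.1 kcal/mol above the reactant at its lowest located minimum, in enthalpy at ωB97M-V/def2-TZVP//B3LYP-D3(BJ)/def2-SVP in the gas phase. Free energy then enters with a barrier that comes to 23.3 kcal/mol above the reactant at its lowest located minimum, in free energy (harmonic, 1 atm) at ωB97M-V/def2-TZVP//B3LYP-D3(BJ)/def2-SVP in the gas phase. A treatment of the low modes and a change of standard state bring a barrier that comes to 21.9 kcal/mol above the reactant at its lowest located minimum, in free energy (low modes after Grimme, 1 M) at ωB97M-V/def2-TZVP//B3LYP-D3(BJ)/def2-SVP in the gas phase.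

The geometries can also stay fixed while the method changes. On the geometries optimised at B3LYP-D3(BJ)/def2-SVP, the saddle point's and those of the minima on both sides, the barrier in electronic energy above the reactant at its lowest located minimum in the gas phase comes to 16.5 kcal/mol at B3LYP-D3(BJ)/def2-SVP, 22.8 kcal/mol at M06-2X/def2-TZVP, 21.0 kcal/mol at ωB97X-D/6-311+G(d,p), 22.4 kcal/mol at ωB97X-D/def2-TZVP and 21.7 kcal/mol at ωB97M-V/def2-TZVP. For one of these methods, from B3LYP-D3(BJ)/def2-SVP to M06-2X/def2-TZVP//B3LYP-D3(BJ)/def2-SVP the barrier, counted from the reactant at its lowest located minimum, rises by 6.3 kcal/mol; both barriers are in electronic energy in the gas phase.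

The step ends at the allene. The calculation yields a -43.6 kcal/mol reaction energy between the minima at the two ends of the path, in electronic energy at ωB97M-V/def2-TZVP//B3LYP-D3(BJ)/def2-SVP in the gas phase. The blind forecast of -17.0 kcal/mol for the reaction energy in electronic energy between the reactant and the product, each at its lowest located minimum at ωB97M-V/def2-TZVP//B3LYP-D3(BJ)/def2-SVP in the gas phase proved 28.2 kcal/mol too high.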